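Look at what sits around the reacting atoms in `COC(=O)[C:2]1=[C:4](C(=O)C(F)(F)F)[O:7][C:1](=[O:8])[C:5]1=[O:10]>>COC(=O)[C:2]([C:4](C(=O)C(F)(F)F)=[O:7])=[C:5]=[O:10].[C-:1]#[O+:8]`. C2 carries the methyl ester group and C4 carries the trifluoroacetyl group, and a double bond joins these two carbons. C1 carries O8 and C5 carries O10, and these two carbonyl carbons are direct neighbours. O7 links C1 to C4. That closes a ring of five atoms.

Which bonds must go? O7-C1 breaks and C1-C5 breaks, so C1 leaves the ring with O8. And the atoms left behind? O7-C4 rises to a double bond, C5-C2 rises to a double bond, and C2-C4 drops to a single bond, while in the departing fragment C1-O8 rises to a triple bond. The ester group and the trifluoroacetyl group simply ride along. The step drawn here, read from left to right, is a loss of carbon monoxide from a furan-2,3-dione to an alpha-oxoketene.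

Now you have three open questions. How high is the saddle point between these two ends? From where do you count that height? And what becomes of the number when you change the level on the same geometries? Take them in turn.

Barriers are counted from the reactant at its lowest located minimum; unless something else is named they are given in electronic energy, in the gas phase, at ωB97M-V/def2-TZVP//B3LYP-D3(BJ)/def2-SVP. For this saddle point the calculation finds a barrier of 19.9 kcal/mol in electronic energy above the reactant at its lowest located minimum at ωB97M-V/def2-TZVP//B3LYP-D3(BJ)/def2-SVP in the gas phase.

What about the starting point? One molecule goes in, so there are two partners to think about only on the far side of the step. The path does have a starting point of its own, though: the minimum at its reactant end. Counting from that point, you get a barrier of 19.9 kcal/mol in electronic energy above the minimum at the reactant end of the path at ωB97M-V/def2-TZVP//B3LYP-D3(BJ)/def2-SVP in the gas phase.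

Next, keep every geometry as it is and change only the energy evaluation. Side by side, the barrier in electronic energy above the reactant at its lowest located minimum in the gas phase, always with the saddle point and the minima on both sides as optimised at B3LYP-D3(BJ)/def2-SVP, comes to 19.6 kcal/mol at B3LYP-D3(BJ)/def2-SVP, 16.3 kcal/mol at B3LYP-D3(BJ)/def2-TZVP, 20.4 kcal/mol at M06-2X/def2-TZVP, 21.8 kcal/mol at ωB97X-D/def2-TZVP and 19.9 kcal/mol at ωB97M-V/def2-TZVP. Now set each one against the level of the geometry, one at a time. First, going from B3LYP-D3(BJ)/def2-SVP to B3LYP-D3(BJ)/def2-TZVP//B3LYP-D3(BJ)/def2-SVP, in electronic energy in the gas phase, lowers the barrier, counted from the reactant at its lowest located minimum, by 3.3 kcal/mol. Next, going from B3LYP-D3(BJ)/def2-SVP to M06-2X/def2-TZVP//B3LYP-D3(BJ)/def2-SVP, in electronic energy in the gas phase, moves the barrier, counted from the reactant at its lowest located minimum, by 0.8 kcal/mol, which counts as about the same. Then, going from B3LYP-D3(BJ)/def2-SVP to ωB97X-D/def2-TZVP//B3LYP-D3(BJ)/def2-SVP, in electronic energy in the gas phase, raises the barrier, counted from the reactant at its lowest located minimum, by 2.2 kcal/mol.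

Where does all this lead? Follow the atoms to the right-hand side. C1 and O8 now form their own small molecule, `[C-]#[O+]`. The open chain `COC(=O)[C:2](=[C:5]=[O:10])[C:4](=[O:7])C(=O)C(F)(F)F` has C2 at its centre, with the ester group, C5 and C4 all attached to it.

The step has a reaction energy of 9.9 kcal/mol in electronic energy between the minima at the two ends of the path at B3LYP-D3(BJ)/def2-SVP in the gas phase. The step has a reaction energy of 4.0 kcal/mol in electronic energy between the minima at the two ends of the path at ωB97M-V/def2-TZVP//B3LYP-D3(BJ)/def2-SVP in the gas phase.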